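Student: Given only the two structures of this step, what can I read off them, and what number can I put on it?

Tutor: Look at what sits on the reacting atoms in `C[C:8](=[CH2:9])[N-:5][N+:4]#[C:3]C1OCCO1>>C[C:8]1=[N:5][N:4]=[C:3](C2OCCO2)[CH2:9]1`. As drawn, from left to right, this step is a 1,5-electrocyclisation of an N-vinyl nitrile imine. On the left stands one open chain, with C9, C8, N5, N4 and C3 in a row. C9 is the methylene end of a double bond to C8, and C8 also carries a methyl group. N5 bears the formal negative charge and N4 the formal positive charge. N4 is joined to C3 by a triple bond. C3 carries a saturated ring, attached through the ring carbon that lies between two oxygen atoms. The two ends of the chain are C9 and C3, and these are the atoms that meet. On the right stands one molecule with a new ring of five atoms, three carbons and two nitrogens, and with no formal charges. C3-C9 forms, and it is the one new bond. No link between two atoms is lost. C8-C9 drops to a single bond. N5-C8 rises to a double bond. C3-N4 is a triple bond on the left and a double bond on the right. The two reaction energies told here are taken between the reactant and the product, each at its lowest located minimum, as the product side's energy less the reactant side's; the geometries, the harmonic frequencies and the energies all come from one level, B3LYP-D3(BJ)/def2-SVP in the gas phase; throughout this class one molecule becomes another; each species counts as an ideal gas at 1 atm, 298.15 K. This step has an electronic reaction energy of -39.9 kcal/mol; in free energy it stands at -37.6 kcal/mol: a correction of +2.3 kcal/mol. +1.6 kcal/mol is the entropy term by itself: with the count of molecules unchanged, translation carries over and rotation nearly so; the rest of the correction, +0.7 kcal/mol, is zero-point energy and thermal enthalpy. Whatever the class, over 14,077 computed steps in which one molecule becomes another, the largest with 26 non-hydrogen atoms, the middle one of the corrections is 0.0 kcal/mol; four in five stay between -1.7 kcal/mol and +2.8 kcal/mol; so a step of no known class is estimated by its electronic reaction energy unchanged, with 2.8 kcal/mol as the margin. Within the class, over 133 counted steps, the correction has its median at +3.5 kcal/mol; +2.4 kcal/mol to +4.0 kcal/mol holds four of five; the step told here stands under that range. Knowing the class sharpens the estimate: add 3.5 kcal/mol to the electronic reaction energy of a further step to reach the one in free energy, margin 1.1 kcal/mol, that range's farthest reach from its median; the margins told here describe the correction's spread, not the reaction energy's accuracy. This step by the coarser rule: -39.9 kcal/mol unchanged, against -37.6 kcal/mol from the calculation, a gap of 2.3 kcal/mol, inside that rule's margin of 2.8 kcal/mol. With the class's median instead, -39.9 kcal/mol plus 3.5 kcal/mol makes -36.4 kcal/mol, 1.2 kcal/mol away from the computed -37.6 kcal/mol, outside the class's margin of 1.1 kcal/mol; here the class's rule comes nearer. This step's electronic reaction energy is better taken from ωB97M-V/def2-TZVP, which on the same geometries gives -51.6 kcal/mol.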